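I read the drawing: `C/[N+:3]([O-:8])=[CH:9]/c1ccc(F)cc1.FC(F)C[C:7]#[CH:6]>>C[N:3]1[O:8][CH:6]=[C:7](CC(F)F)[C@@H:9]1c1ccc(F)cc1`. On the left, N3 carries a methyl group and O8, with a formal positive charge on N3 and a formal negative charge on O8. N3 is double-bonded to C9. C9 carries one hydrogen and a phenyl ring with fluorine at its para position. The other molecule is a terminal alkyne. C6 carries the hydrogen. C7 carries a methylene group, and that methylene is bonded to a carbon bearing two fluorines.

On the right, C9-C7 and O8-C6 are new bonds. C9-N3 drops to a single bond, and C7-C6 stands as a double bond. The product ring has five members: N3, O8, C6, C7 and C9.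

The step drawn here, read from left to right, is a 1,3-dipolar cycloaddition of a nitrone to an alkyne.

At the saddle point the reacting atoms form a ring of five atoms. I take that saddle point and the minima on both sides as optimised at B3LYP-D3(BJ)/def2-SVP. Every other level is a single point on those structures. How high does the saddle point stand? How far does that number differ from one level to the next? I fix my reference now. Unless something else is named, barriers are counted from the separated molecules and given in electronic energy, in the gas phase, at B3LYP-D3(BJ)/def2-SVP.

I take the shifts before the barriers. I begin with the two levels that share one basis set. In the calculation, set against B3LYP-D3(BJ)/def2-SVP, B3LYP/6-31G(d)//B3LYP-D3(BJ)/def2-SVP raises the barrier, counted from the separated molecules, by 9.0 kcal/mol; both barriers are in electronic energy in the gas phase. For the second of that pair, set against B3LYP-D3(BJ)/def2-SVP, M06-2X/6-31G(d)//B3LYP-D3(BJ)/def2-SVP raises the barrier, counted from the separated molecules, by 1.7 kcal/mol; both barriers are in electronic energy in the gas phase. Now the two levels with basis sets of their own. For the first of them, set against B3LYP-D3(BJ)/def2-SVP, PBE0-D3(BJ)/def2-TZVP//B3LYP-D3(BJ)/def2-SVP raises the barrier, counted from the separated molecules, by 4.6 kcal/mol; both barriers are in electronic energy in the gas phase. For the second, set against B3LYP-D3(BJ)/def2-SVP, ωB97X-D/6-311+G(d,p)//B3LYP-D3(BJ)/def2-SVP raises the barrier, counted from the separated molecules, by 6.2 kcal/mol; both barriers are in electronic energy in the gas phase.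

What are the barriers themselves, in the same order of levels? Computed in full, the barrier in electronic energy above the separated molecules in the gas phase, always with the saddle point and the minima on both sides as optimised at B3LYP-D3(BJ)/def2-SVP, comes to 9.3 kcal/mol at B3LYP-D3(BJ)/def2-SVP, 18.3 kcal/mol at B3LYP/6-31G(d), 11.0 kcal/mol at M06-2X/6-31G(d), 13.9 kcal/mol at PBE0-D3(BJ)/def2-TZVP and 15.5 kcal/mol at ωB97X-D/6-311+G(d,p).

Now the reaction energies, in that order again. My baseline is a -46.7 kcal/mol reaction energy at B3LYP-D3(BJ)/def2-SVP in the gas phase, in electronic energy, between the separate, relaxed molecules of the two sides. Next comes a -39.7 kcal/mol reaction energy at B3LYP/6-31G(d)//B3LYP-D3(BJ)/def2-SVP in the gas phase, in electronic energy, between the separate, relaxed molecules of the two sides. Then I write down a -52.5 kcal/mol reaction energy at M06-2X/6-31G(d)//B3LYP-D3(BJ)/def2-SVP in the gas phase, in electronic energy, between the separate, relaxed molecules of the two sides. The next entry is a -46.7 kcal/mol reaction energy at PBE0-D3(BJ)/def2-TZVP//B3LYP-D3(BJ)/def2-SVP in the gas phase, in electronic energy, between the separate, relaxed molecules of the two sides. I close with a -46.1 kcal/mol reaction energy at ωB97X-D/6-311+G(d,p)//B3LYP-D3(BJ)/def2-SVP in the gas phase, in electronic energy, between the separate, relaxed molecules of the two sides.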